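Which groups sit on the reacting atoms? The reaction as drawn is `C1CC1[N+:1](=[CH2:2])[O-:9].c1cc([C:8]#[CH:5])co1>>c1cc([C:8]2=[CH:5][O:9][N:1](C3CC3)[CH2:2]2)co1`. In `[CH2:2]=[N+:1]([O-:9])C1CC1`, N1 carries a cyclopropyl ring, the oxygen O9 and a bare methylene end, C2. N1 bears the formal positive charge and O9 the formal negative one. In `[CH:5]#[C:8]c1ccoc1`, the alkyne has a hydrogen on C5 and a furan ring on C8.

What must happen to these atoms? C2-C8 forms and O9-C5 forms, and a five-membered ring closes. C2-N1 drops to a single bond, and C5-C8 drops to a double bond. The step drawn here, read from left to right, is a 1,3-dipolar cycloaddition of a nitrone to an alkyne.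

How high should the climb be? The forecaster reasoned that the alkyne would have to bend on the way to the ring. It thought the furan ring would leave the alkyne only weakly polarised. It expected a moderate frontier-orbital match. It mistook the cyclopropyl group, which sits directly on N1, for a remote one, and so did not expect it to contribute much. The forecaster judged that the unactivated alkyne and the unsubstituted C2 would set the height of the barrier.

How much energy should the step give back? The forecaster reasoned that two sigma bonds would form at the cost of two pi bonds. It expected the furan ring to stay conjugated with the new ring double bond and so to stabilise the product somewhat.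

What comes out for the barrier? What follows is electronic energy at ωB97M-V/def2-TZVP on geometries from B3LYP-D3(BJ)/def2-SVP in the gas phase, with each barrier counted from the separated molecules, wherever nothing else is named. The calculation arrives at a 15.4 kcal/mol barrier above the separated molecules, in electronic energy at ωB97M-V/def2-TZVP//B3LYP-D3(BJ)/def2-SVP in the gas phase. The blind forecast of 15.0 kcal/mol for the barrier in electronic energy above the separated molecules at ωB97M-V/def2-TZVP//B3LYP-D3(BJ)/def2-SVP in the gas phase turned out 0.4 kcal/mol too low, which counts as a hit.

What becomes of that number in other kinds of energy? With zero-point energy included, the step has a 16.5 kcal/mol barrier above the separated molecules, in electronic energy with zero-point energy at ωB97M-V/def2-TZVP//B3LYP-D3(BJ)/def2-SVP in the gas phase. Enthalpy gives a 16.1 kcal/mol barrier above the separated molecules, in enthalpy at ωB97M-V/def2-TZVP//B3LYP-D3(BJ)/def2-SVP in the gas phase. Free energy brings a 28.4 kcal/mol barrier above the separated molecules, in free energy (harmonic, 1 atm) at ωB97M-V/def2-TZVP//B3LYP-D3(BJ)/def2-SVP in the gas phase. The treatment of the low modes then gives a 29.6 kcal/mol barrier above the separated molecules, in free energy (low modes after Grimme, 1 atm) at ωB97M-V/def2-TZVP//B3LYP-D3(BJ)/def2-SVP in the gas phase.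

What does the standard state change? The standard state of a free energy for dissolved molecules is the reference concentration at which each species is taken to stand. On that footing the harmonic treatment gives a 26.5 kcal/mol barrier above the separated molecules, in free energy (harmonic, 1 M) at ωB97M-V/def2-TZVP//B3LYP-D3(BJ)/def2-SVP in the gas phase. The low-mode treatment gives a 27.7 kcal/mol barrier above the separated molecules, in free energy (low modes after Grimme, 1 M) at ωB97M-V/def2-TZVP//B3LYP-D3(BJ)/def2-SVP in the gas phase.

What do other levels give? Level after level on the same structures (the saddle point and the minima on both sides, from B3LYP-D3(BJ)/def2-SVP), the barrier in electronic energy above the separated molecules in the gas phase reads 10.8 kcal/mol at B3LYP-D3(BJ)/def2-SVP, 10.1 kcal/mol at B3LYP-D3(BJ)/6-31G(d), 17.2 kcal/mol at ωB97X-D/def2-TZVP and 15.4 kcal/mol at ωB97M-V/def2-TZVP. Each can be set against the level of the geometry. In electronic energy in the gas phase, the change from B3LYP-D3(BJ)/def2-SVP to B3LYP-D3(BJ)/6-31G(d)//B3LYP-D3(BJ)/def2-SVP moves the barrier, counted from the separated molecules, by 0.7 kcal/mol: the two values count as about the same. In electronic energy in the gas phase, the change from B3LYP-D3(BJ)/def2-SVP to ωB97X-D/def2-TZVP//B3LYP-D3(BJ)/def2-SVP raises the barrier, counted from the separated molecules, by 6.4 kcal/mol.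

What does a solvent do? The shifts come one solvent at a time. At B3LYP-D3(BJ)/def2-SVP, in electronic energy, a conductor-like polarizable continuum model of toluene in place of the gas phase raises the barrier, counted from the separated molecules, by 1.5 kcal/mol. At B3LYP-D3(BJ)/def2-SVP, in electronic energy, the SMD (solvation model based on density) continuum model of toluene in place of the gas phase raises the barrier, counted from the separated molecules, by 1.3 kcal/mol. The second solvent comes next. At B3LYP-D3(BJ)/def2-SVP, in electronic energy, a conductor-like polarizable continuum model of acetonitrile in place of the gas phase raises the barrier, counted from the separated molecules, by 2.7 kcal/mol. At B3LYP-D3(BJ)/def2-SVP, in electronic energy, the SMD (solvation model based on density) continuum model of acetonitrile in place of the gas phase raises the barrier, counted from the separated molecules, by 1.8 kcal/mol.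

Where does the step lead? The path has a -38.8 kcal/mol reaction energy between the minima at the two ends of the path, in electronic energy at B3LYP-D3(BJ)/def2-SVP in the gas phase. It also has a -40.8 kcal/mol reaction energy between the minima at the two ends of the path, in electronic energy at ωB97M-V/def2-TZVP//B3LYP-D3(BJ)/def2-SVP in the gas phase. The step has a -50.8 kcal/mol reaction energy between the separate, relaxed molecules of the two sides, in electronic energy at ωB97M-V/def2-TZVP//B3LYP-D3(BJ)/def2-SVP in the gas phase. The blind forecast of -45.0 kcal/mol for the reaction energy in electronic energy between the separate, relaxed molecules of the two sides at ωB97M-V/def2-TZVP//B3LYP-D3(BJ)/def2-SVP in the gas phase turned out 5.8 kcal/mol too high.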